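`[H]/[N:8]=[CH:4]/C(=C)C.C[O:9][CH3:2]`

The bonds to be made and broken run between the atoms labelled C2, C4, N8 and O9 in `[H]/[N:8]=[CH:4]/C(=C)C.C[O:9][CH3:2]>>C=C(C)[CH:4]([NH:8][CH3:2])[O:9]C`. Sorted by what happens to the bonds, this step stands with steps that start from two molecules, from a public data set, recomputed alike, in which likewise a carbon-nitrogen bond forms, a carbon-oxygen bond forms, a carbon-oxygen bond breaks and a carbon-nitrogen double bond becomes a single bond. In the steps of one class the same bonds change and the same ones share an atom; the members have at most 10 non-hydrogen atoms.

What are the two molecules? One is an imine, `[H]/[N:8]=[CH:4]/C(=C)C`. Its nitrogen N8 carries a hydrogen and is double-bonded to C4. Besides N8, C4 carries a hydrogen and an alkenyl group: a carbon with a methyl group and a methylene end. The other molecule is dimethyl ether, `C[O:9][CH3:2]`, in which O9 links the methyl carbon C2 to a second methyl group.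

What happens to the bonds? C2-O9 breaks. C2-N8 forms, O9-C4 forms, and C4-N8 drops to a single bond. The methyl carbon C2 passes from oxygen to nitrogen, while the oxygen attaches to the carbon of the imine.

What shape do the reacting atoms take at the saddle point? C2, N8, C4 and O9 form a ring of four atoms there.

What is new in the product, `C=C(C)[CH:4]([NH:8][CH3:2])[O:9]C`? C4 is now a saturated carbon bearing both N8 and a methoxy group, and N8 is the nitrogen of a secondary amine with the methyl carbon C2 on it.

Geometries from B3LYP-D3(BJ)/def2-SVP; on them electronic energies in the gas phase, barriers from the separated molecules.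

The barrier of this step: 80.0 kcal/mol at M06-2X/def2-TZVP; 76.6 kcal/mol at ωB97M-V/def2-TZVP; the move, -3.4 kcal/mol. In its class, 70 steps computed alike, the same change comes to -2.6 kcal/mol in the median and to between -3.7 kcal/mol and -1.7 kcal/mol in eight of ten: this step lies inside that span. The rule to carry over to a next step of this class computed alike: barrier at M06-2X/def2-TZVP plus the class's median gives the barrier at ωB97M-V/def2-TZVP, within 1.1 kcal/mol for eight of ten or more of the steps counted. This step's own barriers, 80.0 kcal/mol at M06-2X/def2-TZVP and 76.6 kcal/mol at ωB97M-V/def2-TZVP, differ by 3.4 kcal/mol; with the median added the sum reads 77.4 kcal/mol and misses by 0.8 kcal/mol: within the allowance. This step is itself among the 70 steps counted.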